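`C[C:4]([CH3:1])=[CH:2][N-:8][N+:5]#[C:7]c1ccccc1`

Reading the groups off the drawing: C7 carries a phenyl group and C4 carries two methyl groups, one of them C1 with H1 on it, in `C[C:4]([CH3:1])=[CH:2][N-:8][N+:5]#[C:7]c1ccccc1>>C[C:4](=[CH2:1])/[CH:2]=[N:8]\[N:5]=[CH:7]\c1ccccc1`. As drawn, from left to right, this step is a [1,6] shift of hydrogen from a methyl group, cis to the dipole on the far carbon of the vinyl group, to the nitrile carbon of an N-vinyl nitrile imine, giving an azine. This shift is one of two rival steps of this nitrile imine, and this calculation does not show it to beat the other, ring closure to a 4H-pyrazole. In the reactant N8 carries a formal negative charge and N5 a formal positive charge. N5 is triple-bonded to C7, and C7 holds no hydrogen. C4 is double-bonded to C2, and C2 carries one hydrogen and is bonded to N8. H1 leaves C1 and passes to C7: the H1-C1 bond breaks and the H1-C7 bond forms. C1-C4 rises to a double bond, C4-C2 drops to a single bond, and C2-N8 rises to a double bond. N5-C7 is drawn triple on the left and double on the right. In the product C1 is a methylene end on C4, C7 holds the former H1 and the phenyl group, and no atom carries a formal charge. A barrier is counted from the reactant at its lowest located minimum; barriers are told in electronic energy, at B3LYP-D3(BJ)/def2-SVP; the structures are the gas-phase ones throughout, and a solvent model is laid on them in single-point calculations. For this step a barrier of 21.4 kcal/mol in the gas phase stands beside one of 20.9 kcal/mol in a conductor-like polarizable continuum model of acetonitrile; the shift with the change of medium is -0.5 kcal/mol. Among the steps counted for the class, 99 in all, the barrier shifts by a median of -0.7 kcal/mol, in eight of ten steps by -1.1 kcal/mol to -0.3 kcal/mol; this step is one of the counted; it lies within that span. For a further step that belongs to this class, take 0.7 kcal/mol off the value in the gas phase, and the result estimates that step's barrier in the conductor-like model of acetonitrile; the margin that goes with the estimate is 0.4 kcal/mol, the span's greatest distance from the median; the margin is as wide as the shift scatters in the class and says nothing of a model's accuracy; more than half of the median shift is margin here (0.4 kcal/mol of 0.7 kcal/mol): the direction carries to a further step, the size much less so. With this step's own numbers the rule reads 21.4 kcal/mol less 0.7 kcal/mol, or 20.7 kcal/mol; the calculation in the conductor-like model of acetonitrile gives 20.9 kcal/mol; the gap, 0.2 kcal/mol, lies inside the margin; the barrier in the gas phase, left as it is, lies 0.5 kcal/mol from the value computed in the conductor-like model of acetonitrile.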